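The question set is to follow the step from `CC(C)C/[C:5]([CH2:6]C(C)C)=[O+:8]/[O-:1]` to `CC(C)C/[C:5](=[CH:6]/C(C)C)[O:8][OH:1]` along its path, and to say where its transition state lies and how high it stands.

At the reactant end, C5 has three neighbours: the methylene carbon of an isobutyl group, C6 and O8. C5 is double-bonded to O8. O8 holds the formal positive charge and is bonded on to O1, which holds the formal negative charge and has no other neighbour. C6 bears an isopropyl group and two hydrogens, and H6 is one of these two.

The step drawn here, read from left to right, is a 1,4-shift of a hydrogen from the syn alkyl group of a carbonyl oxide to its end oxygen.

Comparing the two structures shows what has to change. H6-O1 forms and H6-C6 breaks. C6-C5 rises to a double bond and C5-O8 drops to a single bond. On the product side, C6 keeps its isopropyl group and one hydrogen, C5 keeps its isobutyl group, and the two oxygens are still bonded to each other. Both oxygens are neutral there, and O1 carries the former H6. What remains open is how the path carries H6 from C6 to O1, and at what cost.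

Two conventions come first. Unless something else is named, an energy here is an electronic energy at B3LYP-D3(BJ)/def2-SVP in the gas phase, and a barrier is counted from the minimum at the reactant end of the path. The bond orders are of Wiberg's kind, in the IAO basis and the charges are IAO charges.

Where does the transition state lie? The transition state comes at 35% of the stretch of the path in which the bonds change. At that point, H6 is the atom to look at, with its two bonds H6-O1 and H6-C6: 35% into the stretch of the path in which the bonds change, the electronic energy at B3LYP-D3(BJ)/def2-SVP in the gas phase stands at 17.2 kcal/mol above the minimum at the reactant end of the path; H6-O1 is 1.33 Å long (bond order 0.40), H6-C6 is 1.37 Å long (0.47).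

How high is the barrier? The calculation gives a 17.2 kcal/mol barrier in electronic energy above the minimum at the reactant end of the path at B3LYP-D3(BJ)/def2-SVP in the gas phase. Beside it stands a 16.9 kcal/mol barrier in electronic energy above the minimum at the reactant end of the path at ωB97M-V/def2-TZVP//B3LYP-D3(BJ)/def2-SVP in the gas phase.

How far have the bond changes come at the transition state? Judged by how far the bond changes have come at the transition state, 47% on average (under 40% early, over 60% late), the transition state is central; the per cent of the stretch says where it lies on the way, which is another measure. The path runs in one stage.

Then the look returns to H6-O1 and H6-C6: 93% into the stretch of the path in which the bonds change, the electronic energy at B3LYP-D3(BJ)/def2-SVP in the gas phase stands at 1.5 kcal/mol below the minimum at the reactant end of the path; H6-O1 is 0.99 Å long (bond order 0.80), H6-C6 is 2.09 Å long (0.05).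

The point at 93% of that stretch is not the path's end: its energy stands 10.9 kcal/mol above the minimum at the product end of the path. The step comes out at a -12.4 kcal/mol reaction energy in electronic energy between the minima at the two ends of the path at B3LYP-D3(BJ)/def2-SVP in the gas phase.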